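The diene `[CH2:6]=[CH:9][C:3](=[CH2:8])C1CC1` carries a cyclopropyl ring on C3, the inner carbon next to the methylene end C8; its other end, C6, hangs on the unsubstituted C9. The partner `[CH2:5]=[CH:4][N+](=O)[O-]` has its nitro group on C4 and a bare methylene at C5. Two bonds form, C6-C5 and C8-C4, so a cyclohexene ring closes, with the nitro-bearing carbon joined to C8. In the same step C9-C3 rises to a double bond while C6-C9, C3-C8 and C4-C5 drop to single bonds, and the product is `O=[N+]([O-])[C@@H]1CCC=C(C2CC2)C1`. The reacting atoms make a ring of six at the saddle point, and the approach is endo.

The forecaster reasoned that the nitro group should make the alkene very reactive. It reasoned that the cyclopropyl group, as a mild donor, would bring the frontier orbitals of the two partners closer. The barrier was therefore expected to be cheaper than that of the unsubstituted parent pair. For the reaction energy the forecaster argued that trading two pi bonds for two sigma bonds should release a good deal of energy.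

A word on conventions: what follows is electronic energy at ωB97M-V/def2-TZVP on geometries from B3LYP-D3(BJ)/def2-SVP in the gas phase wherever nothing else is named, with each barrier counted from the separated molecules. For the climb the calculation finds a barrier in electronic energy above the separated molecules at ωB97M-V/def2-TZVP//B3LYP-D3(BJ)/def2-SVP in the gas phase that comes to 13.9 kcal/mol. The blind forecast of 15.0 kcal/mol for the barrier in electronic energy above the separated molecules at ωB97M-V/def2-TZVP//B3LYP-D3(BJ)/def2-SVP in the gas phase came out 1.1 kcal/mol too high, which counts as a hit. The way from reactants to product comes out as a -52.0 kcal/mol reaction energy in electronic energy between the separate, relaxed molecules of the two sides at ωB97M-V/def2-TZVP//B3LYP-D3(BJ)/def2-SVP in the gas phase. On that second quantity, the blind forecast of -40.0 kcal/mol for the reaction energy in electronic energy between the separate, relaxed molecules of the two sides at ωB97M-V/def2-TZVP//B3LYP-D3(BJ)/def2-SVP in the gas phase came out 12.0 kcal/mol too high.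

That same saddle point can be quoted in other kinds of energy. With vibrations at rest included, going from electronic energy to electronic energy with zero-point energy at B3LYP-D3(BJ)/def2-SVP in the gas phase raises the barrier, counted from the separated molecules, by 1.9 kcal/mol. The enthalpy of activation is the heat content of the transition state minus that of the starting materials, thermal energy included. Here going from electronic energy to enthalpy at B3LYP-D3(BJ)/def2-SVP in the gas phase moves the barrier, counted from the separated molecules, by 1.0 kcal/mol, which counts as about the same. What a rate depends on is the free energy, and there the result is a barrier in free energy (harmonic, 1 atm) above the separated molecules at ωB97M-V/def2-TZVP//B3LYP-D3(BJ)/def2-SVP in the gas phase that comes to 29.5 kcal/mol. Treating the soft vibrations after Grimme leaves a barrier in free energy (low modes after Grimme, 1 atm) above the separated molecules at ωB97M-V/def2-TZVP//B3LYP-D3(BJ)/def2-SVP in the gas phase that comes to 29.8 kcal/mol. Changing the standard state as well gives a barrier in free energy (low modes after Grimme, 1 M) above the separated molecules at ωB97M-V/def2-TZVP//B3LYP-D3(BJ)/def2-SVP in the gas phase that comes to 27.9 kcal/mol.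

Then there is the question of where the count starts. The two molecules form a complex on their way in, and from that point the optimised structures give a barrier in electronic energy above the complex of the two partners at ωB97M-V/def2-TZVP//B3LYP-D3(BJ)/def2-SVP in the gas phase that comes to 16.8 kcal/mol. In free energy the same starting point yields a barrier in free energy (harmonic, 1 atm) above the complex of the two partners at ωB97M-V/def2-TZVP//B3LYP-D3(BJ)/def2-SVP in the gas phase that comes to 20.9 kcal/mol.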